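Start with what is drawn. The reactant `CC(=O)C(=O)[C:7]#[C:1][N:5](C)C` has an amino nitrogen, N5, that carries two methyl groups and sits directly on the alkyne carbon C1. The other alkyne carbon, C7, bears a chain of two carbonyl groups that ends in a methyl group. The product `CC(=O)C(=O)[C:7]1=[C-:1][N+:5]1(C)C` holds the same atoms in a ring of three: N5, C1 and C7. The bond N5-C7 forms, and nothing is cut. In the drawing N5 now carries a formal positive charge, and C1 carries a formal negative charge. The triple bond of the alkyne is drawn as a double bond in the ring.

What would one expect from these drawings alone? The forecaster reasoned that a small ring with a double bond and opposite charges on neighbouring atoms should lie high above the open chain. It reasoned that the nitrogen lone pair would have to be pulled out of its sharing with the alkyne to make the new bond. It thought that the two carbonyl groups on C7 would help only a little, since the negative charge should end up on C1 and not beside them. The forecaster concluded that a costly product should mean a late transition state, with the ring largely closed. It pictured a single continuous motion and expected no resting place on the way. It also guessed a height for the barrier.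

Now the calculation, followed from the reactant end to the product end. A word on conventions: the level is B3LYP-D3(BJ)/def2-SVP in the gas phase and the energies are given in electronic energy, unless something else is named; a barrier is counted from the minimum at the reactant end of the path. Also, by bond order is meant the Wiberg bond order in the IAO basis, by charge the IAO charge.

The thing to watch is the distance between N5 and C7 and the energy that goes with it. Close to the top of the climb the calculation gives this state of the ring: 26% into the stretch of the path in which the bonds change, the electronic energy at B3LYP-D3(BJ)/def2-SVP in the gas phase stands at 76.3 kcal/mol above the minimum at the reactant end of the path; N5-C7 is 1.96 Å long (bond order 0.38).

How high is the top itself? The calculation gives a barrier of 76.6 kcal/mol in electronic energy above the minimum at the reactant end of the path at B3LYP-D3(BJ)/def2-SVP in the gas phase. With the second method on the same geometry it gives a barrier of 74.4 kcal/mol in electronic energy above the minimum at the reactant end of the path at ωB97M-V/def2-TZVP//B3LYP-D3(BJ)/def2-SVP in the gas phase. On the height: the blind forecast of 48.0 kcal/mol for the barrier in electronic energy above the minimum at the reactant end of the path at B3LYP-D3(BJ)/def2-SVP in the gas phase came out 28.6 kcal/mol too low.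

Where on the path does this top lie? On the position: the blind forecast that the transition state would be late does not hold: judged by how far the bond changes have come, the transition state is central.

Next, look at the ring near the product end, again at the new bond and at the energy there: 93% into the stretch of the path in which the bonds change, the electronic energy at B3LYP-D3(BJ)/def2-SVP in the gas phase stands at 58.1 kcal/mol above the minimum at the reactant end of the path; N5-C7 is 1.53 Å long (bond order 0.85).

What remains is the shape of the path between these points. On that: the blind forecast that the path would run in one stage holds: the path runs in one stage.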